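Notes to self on the cyano shift in `C/N=C(\N)C(O)C#N`, going to `CN(C#N)/C(N)=C/O`. What the forecaster could see: the two drawn structures, the list of bonds that change, and the level and medium that the answer was wanted for. What it could not see: any energy, any length, any bond order from the calculation.

Reading the structures myself. With labels the step is `C/[N:2]=[C:1](\N)[CH:8](O)[C:5]#N>>C[N:2]([C:5]#N)/[C:1](N)=[CH:8]/O`. The cyano carbon C5 starts on C8, the carbon that also bears the hydroxyl group. It ends on N2, the nitrogen that bears the methyl group. N2-C5 forms and C8-C5 breaks. C1-N2 drops to a single bond and C8-C1 rises to a double bond. The amino group stays on C1 and the hydroxyl group stays on C8. The reacting atoms N2, C1, C8 and C5 form a ring of four atoms at the transition state.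

Now the forecast. The forecaster pictured C5 bridging the unit of N2, C1 and C8, partly detached from one end and partly attached to the other. It reasoned that the migrating group could take up negative charge, and that the rest would look like a cation. The forecaster thought that the amino and hydroxyl groups would stabilise that cation, so the barrier should come out below that of an unassisted alkyl shift. The forecaster argued that cutting a carbon-carbon bond would still cost a good deal. The forecaster judged reactant and product to be close in stability, so it expected a central transition state. Both changing bonds should then be stretched to like lengths, and the breaking one was expected to be the longer of the two.

On to the calculation, geometry to begin with. As to how the path is built, the path has a single stage. The saddle point has a single imaginary frequency of 399i cm-1. The optimised structure has N2-C5 at 1.47 Å at the transition state, to be set beside N2-C5 at 1.34 Å at the product end of the path. The blind forecast of 2.05 Å for N2-C5 at the transition state was 0.58 Å too long. For the other bond the starting value is C8-C5 at 1.47 Å at the reactant end of the path, and the saddle point shows C8-C5 at 1.92 Å at the transition state. On this bond, the forecast of 2.15 Å for C8-C5 was 0.23 Å too long. In the mode itself, of the stretching of the two forming and breaking bonds in the imaginary mode, C8-C5 makes up 80%.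

Next question: how far has the bonding changed at that point? A convention to write down once: the charges are IAO charges and the bond orders are of Wiberg's kind, in the IAO basis, at B3LYP-D3(BJ)/def2-SVP. The analysis finds an N2-C5 bond order of 0.88 at the transition state and a C8-C5 bond order of 0.50. Put as progress, N2-C5 has covered 74% of the way to its product bond order, and C8-C5 has covered 51% of the way to its product bond order. The backbone has a C8-C1 bond order of 1.10 and a C1-N2 bond order of 1.36. For the overall measure, on average the two forming and breaking bonds stand at 63% of their change in bond order. Regarding where the saddle point lies, the blind forecast that the transition state would be central does not hold: this is a late transition state.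

Charges, for later reference. N2 carries -0.35 e on N2 at the reactant end of the path and -0.13 e on N2 at the transition state. C8 carries 0.05 e on C8 at the reactant end of the path and -0.09 e on C8 at the transition state.

Finally the energies. Convention for these notes: unless something else is named, an energy here is an electronic energy at ωB97M-V/def2-TZVP on geometries from B3LYP-D3(BJ)/def2-SVP in the gas phase, and a barrier is counted from the minimum at the reactant end of the path. Between the two ends of the path the calculation gives a 13.1 kcal/mol reaction energy in electronic energy between the minima at the two ends of the path at ωB97M-V/def2-TZVP//B3LYP-D3(BJ)/def2-SVP in the gas phase. At this level, and between these minima, the step is more uphill than the forecaster expected in judging reactant and product close in stability. The climb to the saddle point is a barrier in electronic energy above the minimum at the reactant end of the path at ωB97M-V/def2-TZVP//B3LYP-D3(BJ)/def2-SVP in the gas phase that comes to 58.2 kcal/mol. The blind forecast of 38.0 kcal/mol for the barrier in electronic energy above the minimum at the reactant end of the path at ωB97M-V/def2-TZVP//B3LYP-D3(BJ)/def2-SVP in the gas phase was 20.2 kcal/mol too low.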